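The question is how high the barrier of the step `CO[CH2:3][C@H:9](C#N)[O:2][C:8](SC)=[S:1]>>CO/[CH:3]=[CH:9]/C#N.CS[C:8](=[O:2])[SH:1]` stands and what its transition state looks like.

On seeing these structures the forecaster thought that the thione sulfur S1 would act as an internal base and pull H3 off C3 while C9-O2 cleaved. The forecaster pictured a six-membered cyclic transition state in which the former thione carbon C8 would pick up a carbon-oxygen double bond. The forecaster reasoned that the methoxy group on C3 would stabilize electron deficiency there and weaken the bond to H3. That weakening should help the hydrogen transfer. The forecaster argued that the cyano group on C9 would complete a push-pull alkene between C3 and C9. Partial development of that conjugation should lower the barrier as well as the energy of the product. The forecaster also reasoned that the cyano group would withdraw electron density from C9, and that this should keep the carbon-oxygen cleavage from running ahead with carbocation-like character. The forecaster expected the two bond changes to be more nearly synchronous on that account. The forecaster expected a barrier somewhat below that of an unactivated parent compound. At the saddle point C9-O2 should be stretched well past half-broken, while the transferring hydrogen should still sit closer to C3 than to S1. Both changes should be partial but not mostly complete, so the transition state should look central rather than early or late.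

Now the structures as drawn. C3 carries the methoxy group and H3, and C9 carries the cyano group and O2. O2 is joined to C8, which also bears the thione sulfur S1 and a methylthio group. H3-S1 forms, while H3-C3 and C9-O2 break. C3-C9 rises to a double bond, O2-C8 rises to a double bond, and C8-S1 drops to a single bond. The two products are the alkene `CO/C=C/C#N` and `CSC(=O)S`.

As drawn, from left to right, this step is a Chugaev elimination.

How high does the path climb? Unless something else is named, barriers are counted from the minimum at the reactant end of the path and given in electronic energy, in the gas phase, at ωB97M-V/def2-TZVP//B3LYP-D3(BJ)/def2-SVP. As to the surrounding medium, the barrier, counted from the reactant at its lowest located minimum, moves by 0.4 kcal/mol on the way from the gas phase into the SMD (solvation model based on density) continuum model of acetonitrile, at B3LYP-D3(BJ)/def2-SVP, in electronic energy: the two values count as about the same. Likewise, the barrier, counted from the reactant at its lowest located minimum, moves by 0.2 kcal/mol on the way from the gas phase into the SMD (solvation model based on density) continuum model of toluene, at B3LYP-D3(BJ)/def2-SVP, in electronic energy: the two values count as about the same. Turning to the methods, keeping the structures of the saddle point and of the minima on both sides as B3LYP-D3(BJ)/def2-SVP gave them, the barrier in electronic energy above the minimum at the reactant end of the path in the gas phase is 33.6 kcal/mol at B3LYP-D3(BJ)/def2-SVP, 35.0 kcal/mol at PBE0-D3(BJ)/def2-TZVP, 41.4 kcal/mol at ωB97X-D/def2-SVP, 39.4 kcal/mol at ωB97X-D/def2-TZVP and 41.8 kcal/mol at ωB97M-V/def2-TZVP. The blind forecast of 31.0 kcal/mol for the barrier in electronic energy above the minimum at the reactant end of the path at ωB97M-V/def2-TZVP//B3LYP-D3(BJ)/def2-SVP in the gas phase turned out 10.8 kcal/mol too low.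

The overall step comes with a reaction energy of -9.0 kcal/mol between the minima at the two ends of the path, in electronic energy at ωB97M-V/def2-TZVP//B3LYP-D3(BJ)/def2-SVP in the gas phase.

What do the changing bonds look like at the saddle point? The transferring hydrogen starts from H3-C3 measuring 1.10 Å at the reactant end of the path and reaches H3-C3 measuring 1.21 Å at the transition state. The forecast of 1.38 Å for H3-C3 turned out 0.17 Å too long. The oxygen side of the ring runs from C9-O2 measuring 1.43 Å at the reactant end of the path to C9-O2 measuring 2.02 Å at the transition state. The forecast of 2.02 Å for C9-O2 turned out exactly right, which counts as a hit. Sulfur receives the hydrogen across H3-S1 measuring 1.88 Å, on the way to H3-S1 measuring 1.35 Å at the product end of the path. The reacting atoms form a ring of six atoms at the transition state, with an angle H3-C3-C9-O2 of -20° at the transition state.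

How far has each bond come? By bond order is meant the Wiberg bond order in the IAO basis, by charge the IAO charge, at B3LYP-D3(BJ)/def2-SVP. The two bonds that break carry an H3-C3 bond order of 0.64 at the transition state and a C9-O2 bond order of 0.34, and the new bond to sulfur carries an H3-S1 bond order of 0.26. The heavy-atom skeleton of the ring shows a C3-C9 bond order of 1.21, an O2-C8 bond order of 1.46 and a C8-S1 bond order of 1.31. Among the ring atoms, O2 runs from a charge of -0.30 e on O2 at the reactant end of the path to a charge of -0.40 e on O2 at the transition state. Sulfur has a charge of -0.15 e on S1 at the reactant end of the path and a charge of -0.15 e on S1 at the transition state. Along the path the bonds change in one stage. C9-O2 has covered 62% of the way to its product bond order at the transition state. H3-C3 has covered 30% of the way to its product bond order. H3-S1 has covered 26% of the way to its product bond order. The C9-O2 cleavage thus runs ahead of the hydrogen transfer, and the two changes are less synchronous than the forecaster expected. On average the three forming and breaking bonds stand at 40% of their change in bond order. The blind forecast that the transition state would be central does not hold: the saddle point is early.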